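Here is the reaction as drawn, and you can read the groups on its reacting atoms straight off it: `O=c1o[cH:4][c:5](C(F)(F)F)[cH:7][cH:3]1.CC(C)(C)[C:6]#[CH:8]>>CC(C)(C)[C:6]1=[CH:8][C@H:4]2OC(=O)[C@@H:3]1[CH:7]=[C:5]2C(F)(F)F`. As drawn, from left to right, this step is a Diels-Alder reaction of a 2-pyrone with an alkyne. What sits on the reacting atoms of the pyrone? C3 carries one hydrogen and is bonded to the carbonyl carbon of the ring. C4 also carries one hydrogen, and it is bonded to the ring oxygen. The carbon path from C4 to C3 runs through C5, which bears the trifluoromethyl group, and C7, which bears one hydrogen. You can count the ring now: the carbonyl carbon, the ring oxygen and these four carbons make six members.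

And the alkyne? C6 carries the tert-butyl group, and C8, the terminal carbon, carries one hydrogen.

How many bonds form? Two. C3-C6 forms, joining the pyrone carbon beside the carbonyl group to the alkyne carbon with the tert-butyl group. C4-C8 forms in the same step, joining the pyrone carbon beside the ring oxygen to the terminal carbon.

What becomes of the bonds already there? Write the pyrone with alternating bonds, and you have double bonds at C3-C7 and C5-C4, with a single bond at C7-C5. C3-C7 drops to a single bond, C5-C4 drops to a single bond, and C7-C5 rises to a double bond. In the alkyne, C6-C8 drops from a triple bond to a double bond.

What is new in the product? It has a six-membered carbon ring made of C3, C6, C8, C4, C5 and C7, and the ester link from the pyrone now bridges C3 and C4. C3 bears the carbonyl carbon and C4 the ring oxygen, each with its hydrogen, and each now has four single bonds.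

Counted from the separated molecules; in this class two molecules meet at the saddle point; all at B3LYP-D3(BJ)/def2-SVP, geometries and harmonic frequencies too, as ideal gases at 298.15 K and 1 atm each. The Gibbs free energy of activation is the electronic barrier plus the changes in zero-point energy and thermal enthalpy, plus the entropy term, which is minus the temperature times the change in entropy. 17.1 kcal/mol in electronic energy, 29.9 kcal/mol in free energy: a correction of +12.8 kcal/mol. Two molecules become one unit at the saddle point, so free motion turns into vibration: the entropy term alone comes to +12.4 kcal/mol. 157 reactions counted for the class: a median correction of +13.5 kcal/mol, four in five between +12.4 kcal/mol and +14.8 kcal/mol; here it lies inside that range. Adding 13.5 kcal/mol to the electronic barrier of each of these reactions gave the one in free energy to within 1.3 kcal/mol in at least four cases in five: the margin to keep. This reaction's own sum, 30.6 kcal/mol, misses the computed 29.9 kcal/mol by 0.7 kcal/mol: inside the margin.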